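How high is the barrier of the step `c1(F)ccc(cc1)/[N:4]=[CH:3]\c1n(ccc1)Nc1ccncc1.[OH:5][C:11]([C@@H]1CCC[N:7]1/[CH:9]=[CH:10]\C)=O>>c1cc(F)ccc1[NH:4][C@H:3]([C@H:10](/[CH:9]=[N+:7]1/[C@H]([C:11]([O-:5])=O)CCC1)C)c1n(Nc2ccncc2)ccc1`, and which of its several numbers does the word "barrier" mean?

In the substrate, C3 carries a pyrrole ring, whose nitrogen bears an amino group with a pyridine ring, and N4 carries a fluorophenyl group. In the propanal proline enamine, C10 carries a methyl group and C9 is bonded to N7 of the pyrrolidine ring. The ring carbon next to N7 bears the carboxylic acid group, which holds C11 and O5, and H5 sits on O5.

The drawing shows an addition of a proline enamine to an imine.

Between the two sides of the drawing, the new bond C3-C10 forms, the new bond N4-H5 forms, and H5-O5 breaks. C9-C10 becomes single, N7-C9 becomes double, and N4-C3 falls to a single bond. In the product, N7 carries a positive formal charge and O5 a negative one.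

How high is the saddle point of this step? How does the answer depend on the kind of energy and on the zero of the count?

For the energies, gas-phase electronic energy is meant, counted from the separate molecules, save where noted. OrbMol v2 (a neural network potential) supplied the geometries and energies.

The calculation shows a barrier that comes to 8.6 kcal/mol in electronic energy above the separate molecules. The path began from one starting conformer.

Now the kind of energy. In the treatment of low modes after Grimme, the entropy of each vibration is placed between that of a harmonic oscillator and that of a free rotor, the closer to the rotor the softer the vibration, while zero-point energy and enthalpy stay harmonic. In free energy (Grimme's treatment of low modes, 298 K, 1 atm), the barrier from the separated molecules lies 16.8 kcal/mol higher than in electronic energy. In these terms the saddle point has a barrier that comes to 25.4 kcal/mol in free energy above the isolated molecules.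

From where is the barrier counted? Counting from the complex of the two partners instead of the isolated molecules adds 11.1 kcal/mol to the electronic barrier. With that zero, the saddle point has a barrier that comes to 19.7 kcal/mol in electronic energy above the partners' complex. The free-energy counterpart is a barrier that comes to 22.4 kcal/mol in free energy above the complex of both partners.

This step has a 2.3 kcal/mol reaction energy in electronic energy between the minima at either end (counted from the reactants' complex, not from the separate molecules). The potential stands in for ωB97M-V with def2-TZVPD. A shift fitted to DFT on steps of this kind lowered the energy of the saddle point by three tenths of a kcal/mol. The electronic energies hold no zero-point energy, while a hydrogen moves in this step.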